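`CCOC(=O)[N-:7]/[N+:2](C)=[N:3]/C.C[CH:1]=[CH2:9]>>CCOC(=O)[N:7]1[N:2](C)[N:3](C)[CH2:9][C@@H:1]1C`

`COC(=O)[N-:7]/[N+:2](C)=[N:3]/C.C[CH:1]=[CH2:9]>>COC(=O)[N:7]1[N:2](C)[N:3](C)[CH2:9][C@@H:1]1C`

Taken from left to right as drawn, the one reaction is a 1,3-dipolar cycloaddition of an azimine to an alkene and so is the other.

Both members share their alkene partner, propene, whose C1 carries the methyl group and whose C9 is the methylene end, and both share the azimine chain N7, N2, N3, with one methyl group on N2 and one on N3. On the left-hand side of each reaction stand two separate molecules: the azimine, drawn with a negative charge on N7, a positive charge on N2 and a double bond between N2 and N3, and the alkene, with its double bond between C1 and C9. On the right-hand side stands one neutral molecule, a saturated five-membered ring of three nitrogens and two carbons. The ring runs N7, N2, N3, C9, C1. N3-C9 forms and N7-C1 forms. N3-N2 drops to a single bond, and C9-C1 drops to a single bond. The formal charges on N7 and N2 are gone. The ethoxycarbonyl member carries an ethoxycarbonyl group on N7, and the methoxycarbonyl member carries a methoxycarbonyl group there. This changed group sits on the negatively charged end of the azimine on the left-hand side and on the ring atom N7, bonded to C1, on the right-hand side. On each side it stands directly on an atom whose bonds change.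

Both reaction energies are defined alike: the difference between the separate, relaxed molecules of the two sides, with the left-hand side subtracted; the structures of reactants and products were optimised once, in the gas phase, and both media use them; neither the kind of energy nor the level changes: each number is an electronic reaction energy at B3LYP-D3(BJ)/def2-SVP; reaction energies are ranked with their signs, the more negative being the lower, and not ranked at 1.0 kcal/mol or less apart.

In the gas phase, -49.3 kcal/mol is computed as the reaction energy of the ethoxycarbonyl member, -40.7 kcal/mol as that of the methoxycarbonyl member; the two differ by 8.6 kcal/mol, with the ethoxycarbonyl member the lower.

The reaction energies in a conductor-like polarizable continuum model of acetonitrile are -43.1 kcal/mol (the ethoxycarbonyl member) and -35.5 kcal/mol (the methoxycarbonyl member): a difference of 7.6 kcal/mol, and the ethoxycarbonyl member lies lower.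

Run the methoxycarbonyl member's reaction forwards and the ethoxycarbonyl member's backwards, on paper: the energy of that exchange is the methoxycarbonyl member's reaction energy less the ethoxycarbonyl member's.

From the gas phase to the conductor-like model of acetonitrile, +6.2 kcal/mol is the shift of the ethoxycarbonyl member's reaction energy and +5.2 kcal/mol that of the methoxycarbonyl member's; the difference reads +8.6 kcal/mol in the gas phase and +7.6 kcal/mol in the conductor-like model of acetonitrile and so changes by 1.0 kcal/mol.

For this class the count runs over 289 pairs, which draw on 214 reactions: this change of medium shifts a reaction energy by 6.1 kcal/mol and the difference within a pair by 1.0 kcal/mol, median sizes; in eight pairs out of ten the difference changes by at most 1.7 kcal/mol; a lower member is named in the gas phase in 224 pairs; in the conductor-like model of acetonitrile that member stays lower in 193, gives way in 1, and the call is too close in 30; this pair was itself counted.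

In the case of one more pair from this class, the difference in the gas phase serves as the estimate in the conductor-like model of acetonitrile, to within 1.7 kcal/mol eight times out of ten; of the 224 ranked pairs the ranking survives in 193; for a single reaction energy the median shift is 6.1 kcal/mol, two times the difference's 1.0 kcal/mol or more; the accuracy of the continuum model is not what these counts test.

Carried over unchanged, this pair's difference would be off by 1.0 kcal/mol, within the 1.7 kcal/mol allowed; the ethoxycarbonyl member stays the lower member, in the gas phase and in the conductor-like model of acetonitrile.

How often such an estimate holds was counted on some computed cases of the class; for further cases it may hold less often.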